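`O=[C:8]=[CH:1]F.C1CC1[CH:2]=[O:5]>>O=[C:8]1[C@H:1](F)[C@H:2](C2CC2)[O:5]1`

`O=[C:8]=[CH:1]F.C[CH:2]=[O:5]>>C[C@H:2]1[C@@H:1](F)[C:8](=O)[O:5]1`

The two reactions shown share their class: either one, taken from left to right as drawn, is a [2+2] cycloaddition of a ketene with a carbonyl compound to a beta-lactone.

The single change: the cyclopropyl member has a cyclopropyl group on C2 where the methyl member has a methyl group. The left-hand side of each reaction holds two molecules: the ketene, with fluorine on C1 and a double bond C1-C8, and an aldehyde with a double bond C2-O5. The right-hand side of each holds one molecule, the beta-lactone, whose four-membered ring runs C1, C2, O5, C8. The bond changes are the same in both reactions: C1-C2 and C8-O5 are new bonds, C1-C8 drops to a single bond, and C2-O5 drops to a single bond. The changed group stands directly on C2, an atom whose bonds change, on both sides: on the aldehyde carbon at the left, on a ring carbon at the right.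

The four numbers rest on the structures optimised at B3LYP-D3(BJ)/def2-SVP, on which the harmonic frequencies are computed at the same level; the level B3LYP-D3(BJ)/def2-SVP and the gas phase are common to the four reaction energies; either member's reaction energy is a difference between the separate, relaxed molecules of the two sides: right-hand side less left-hand side; which member has the lower, that is the more negative, reaction energy is said only for differences above 1.0 kcal/mol; free energy is meant at 298.15 K, with each molecule as an ideal gas at 1 atm; both reactions join two molecules into one; the entropy lost with the free motion of two molecules enters only the free energy, with a plus sign.

The cyclopropyl member's reaction energy in electronic energy amounts to -41.6 kcal/mol, the methyl member's to -44.8 kcal/mol; the methyl member's reaction energy is the lower of the two, by 3.2 kcal/mol.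

The reaction energies in free energy are -23.8 kcal/mol (the cyclopropyl member) and -26.6 kcal/mol (the methyl member); the methyl member's reaction energy is the lower of the two, by 2.8 kcal/mol.

The difference, the methyl member's reaction energy less the cyclopropyl member's, is itself a reaction energy: that of a formal exchange, the methyl member's reaction run forwards and the cyclopropyl member's run backwards.

The step from electronic energy to free energy changes the reaction energy of the cyclopropyl member by +17.8 kcal/mol and that of the methyl member by +18.2 kcal/mol; with its sign, the difference is -3.2 kcal/mol before and -2.8 kcal/mol after the change, 0.4 kcal/mol apart.

Within the class (461 counted pairs from 357 reactions), one reaction energy shifts by 18.1 kcal/mol and a pair's difference by 0.3 kcal/mol (median sizes); in eight pairs out of ten the difference changes by 0.7 kcal/mol at most; 393 pairs can be ranked in electronic energy, and in free energy the ranking is unchanged in 378, reversed in none and lost, as too close, in 15; this pair was itself counted.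

On a further pair from this class, the difference in free energy can be put equal to the one in electronic energy, a rule that is off by 0.7 kcal/mol or less eight times out of ten; the ranking is kept in 378 of 393 ranked pairs; for a single reaction energy the median shift is 18.1 kcal/mol, two times the difference's 0.3 kcal/mol or more; what is measured is the change of the kind of energy, not the error of the harmonic treatment.

In this pair the difference changes by 0.4 kcal/mol, within the rule's 0.7 kcal/mol; and the methyl member keeps the lower reaction energy from electronic energy to free energy.

How often such an estimate holds was counted on some computed cases of the class; for further cases it may hold less often.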